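Which bonds have to be made and which broken in `[N-:5]=[N+:7]=[O:8].CC(=O)O[C:9]1=[CH:3]CCC1>>CC(=O)O[C@:9]12CCC[C@H:3]1[N:5]=[N:7][O:8]2`?

The step drawn here, read from left to right, is a 1,3-dipolar cycloaddition of nitrous oxide to an alkene.

Two bonds form, O8-C9 and N5-C3. O8-N7 drops to a single bond, and C9-C3 drops to a single bond. Nothing breaks as drawn.

What are the two molecules on the left? Nitrous oxide is a chain of three atoms, with N5 doubly bonded to N7 and N7 doubly bonded to O8. N5 bears the formal negative charge, N7 bears the formal positive charge, and O8 bears none. Its partner is a five-membered carbon ring with one double bond, between C9 and C3. An acetoxy group hangs on C9 through its ester oxygen, and C3 carries one hydrogen.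

What stands on the right? A single neutral molecule with two fused five-membered rings, which share C9 and C3. One is the carbon ring of the left side. The other holds C9, C3, N5, N7 and O8, with N5 doubly bonded to N7.

What surrounds the reacting carbons in the product? C9 carries O8, the acetoxy oxygen, C3 and a ring methylene carbon. C3 carries N5, C9, a ring methylene carbon and its hydrogen. Both are drawn as stereocentres.

All energies are electronic energies in the gas phase; reaction energies are differences between the separate, relaxed molecules of the two sides; both levels are run on one set of geometries, from B3LYP-D3(BJ)/def2-SVP.

This step's reaction energy is -15.1 kcal/mol at B3LYP-D3(BJ)/def2-SVP and -21.2 kcal/mol at ωB97M-V/def2-TZVP, a shift of -6.1 kcal/mol.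

In this class, with 152 steps counted, the median shift is -5.0 kcal/mol, with eight of ten between -6.2 kcal/mol and -3.9 kcal/mol; among those counted, this step lies inside that span.

Given a further step of the class, its reaction energy at B3LYP-D3(BJ)/def2-SVP less 5.0 kcal/mol stands for the one at ωB97M-V/def2-TZVP; the margin is 1.2 kcal/mol, that span's farthest reach from its median; such a margin covers the move from one level to the other and says nothing of the error left at the second.

On this step: -15.1 kcal/mol less 5.0 kcal/mol gives -20.1 kcal/mol; at ωB97M-V/def2-TZVP the calculation gives -21.2 kcal/mol, a gap of 1.1 kcal/mol, inside the margin.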